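How high is the barrier in this amide? The answer begins with the drawing.

`Cc1c[c:2]([NH:5][C:4]([CH2:6][n:1]2nnc(-c3ccccc3)n2)=[O:7])n(C(C)C)n1`

The moving part is C4-N5, which joins the carbonyl carbon C4 to the amide nitrogen N5. The step is a rotation around the carbon-nitrogen bond in an N-aryl amide. N5 carries H5 and the pyrazole carbon C2, while C4 carries O7 and the methylene carbon C6. C2 and H5 trade places: C2 is on the side of O7 in the starting form, H5 in the final form. C6 holds a tetrazole ring through N1, and that ring has a phenyl group on its sole carbon. The pyrazole ring has an isopropyl group on the nitrogen beside C2 and a methyl group on the carbon beside its other nitrogen. A blind forecast comes first, and the calculated figures follow it. Behind both energies and geometries stands OrbMol v2 (a neural network potential).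

The forecaster saw the drawing, the kind of step and a note on the starting form, and no number. The partial double bond of C4-N5 was traced to the lone pair of N5 spreading into the carbonyl, an overlap that rotation broke, which pointed to a barrier like that of a secondary anilide. The electron-rich pyrazole ring was judged to share little of that lone pair, above all if the neighbouring isopropyl group turned the ring out of the amide plane. The electron-withdrawing tetrazolyl methylene on C4 was taken to favour the planar forms and lift the barrier a little, with nothing around the isolated molecule to stabilise the polar amide. The start was read as the usual arrangement, with C2 beside O7 and H5 toward the methylene side, perhaps in weak contact with a tetrazole nitrogen. The end was placed above the start, as it lost that contact and pressed the pyrazole against the methylene and its tetrazole, with partial relief from the turned ring and possible stacking of the two heteroaromatic rings. At the saddle, the forecaster pictured N5 pyramidalising and C4-N5 stretching as the bond lost its double-bond character.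

The calculation follows one path from the starting form to the final form. Values are gas-phase electronic energy, counted from the starting minimum, if nothing else is said. It gives a barrier of 18.1 kcal/mol in electronic energy. The barrier is that of one initial conformer. The thermal treatment gives a barrier of 17.5 kcal/mol in free energy (298 K, one atmosphere, Grimme's treatment of low modes). The guess for the barrier in electronic energy, 18.0 kcal/mol, lay 0.1 kcal/mol too low. The step ends 1.8 kcal/mol above its start in electronic energy. In free energy at 298 K, end minus start is 2.2 kcal/mol. For the end minus the start in electronic energy the guess came to 3.0 kcal/mol, 1.2 kcal/mol too high. The path also carries a barrier of 16.3 kcal/mol in electronic energy for the way back. OrbMol v2 approximates ωB97M-V/def2-TZVPD.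

The geometry comes next. At the top of the barrier C4-N5 stands at 1.44 Å; it is 1.36 Å in the starting form and 1.37 Å in the final form. For the axis at the saddle point the guess, 1.44 Å, equals what was computed. At the top of the barrier the angle sum at N5 comes to about 335°; it is 360° in the starting form and 358° in the final form. The torsion O7-C4-N5-H5 moves from about -170° through 71° at the top of the barrier to about 0°. The dihedral angle O7-C4-N5-C2 is about 0° in the starting form, -57° at the top of the barrier and about -165° in the final form. At the top of the barrier C2 and H5 straddle the carbonyl plane and lean toward O7. A turn about C2-N5 comes with the motion. The group joined through C4-C6 turns as well. The torsion N5-C4-C6-N1 is about 25° in the starting form, -34° at the top of the barrier and about 55° in the final form. In the starting form C4-C6 is 1.53 Å, at the top of the barrier 1.52 Å, in the final form 1.53 Å. Just one of the two ways over the top was calculated.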